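`[H]/N=[C:3]1/C[CH:5]=[C:9](O)[C:4]1=O`

Let us start with the four atoms we have circled: C3, C5, C9 and C4. At the saddle point the reacting atoms form a ring of four atoms, and every bond that changes runs between members of this set.

The starting structure is `[H]/N=[C:3]1/C[CH:5]=[C:9](O)[C:4]1=O`. It is a five-membered carbocycle. C3 carries the imine nitrogen, C4 is the ketone carbon next to it, C9 bears the hydroxyl group and is drawn with a double bond to C5, and a methylene group links C5 back to C3. The structure we are heading for is `[H]/N=[C:3]1/C[CH:5]1[C:9](O)=[C:4]=O`. We read the changes off the two drawings. C4-C3 breaks, so the carbonyl carbon leaves the imine carbon. C3-C5 forms, and with the methylene group already bridging these two atoms a three-membered carbocycle closes. C9-C5 drops to a single bond, and C4-C9 rises to a double bond. C4 then holds two cumulated double bonds, one to its oxygen and one to C9, and this side chain hangs on C5 outside the new small ring.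

That is the step as the drawings show it. What they leave open is the energy. How high is the climb to the saddle point, and how much does that number move when we keep these structures and change the level of theory?

We fix our conventions before any number goes on the board: the level is B3LYP-D3(BJ)/def2-SVP in the gas phase and the energies are given in electronic energy, unless something else is named; a barrier is counted from the minimum at the reactant end of the path.

For the geometry's own level we write down an 88.6 kcal/mol barrier in electronic energy above the minimum at the reactant end of the path at B3LYP-D3(BJ)/def2-SVP in the gas phase. The far end of the path comes with a 61.2 kcal/mol reaction energy in electronic energy between the minima at the two ends of the path at B3LYP-D3(BJ)/def2-SVP in the gas phase.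

Now we take the dispersion term away and keep everything else, and we find an 88.0 kcal/mol barrier in electronic energy above the minimum at the reactant end of the path at B3LYP/def2-SVP//B3LYP-D3(BJ)/def2-SVP in the gas phase. In the words of the comparison, at B3LYP-D3(BJ)/def2-SVP, in electronic energy, the D3(BJ) dispersion term moves the barrier, counted from the minimum at the reactant end of the path, by 0.6 kcal/mol, which counts as about the same.

Next on the board is the first of the two triple-zeta levels, where the saddle point carries an 88.8 kcal/mol barrier in electronic energy above the minimum at the reactant end of the path at M06-2X/def2-TZVP//B3LYP-D3(BJ)/def2-SVP in the gas phase. Against our starting level, going from B3LYP-D3(BJ)/def2-SVP to M06-2X/def2-TZVP//B3LYP-D3(BJ)/def2-SVP, in electronic energy in the gas phase, moves the barrier, counted from the minimum at the reactant end of the path, by 0.2 kcal/mol, which counts as about the same. For the two ends of the path this level yields a 56.2 kcal/mol reaction energy in electronic energy between the minima at the two ends of the path at M06-2X/def2-TZVP//B3LYP-D3(BJ)/def2-SVP in the gas phase.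

One level remains, and there we get a 90.7 kcal/mol barrier in electronic energy above the minimum at the reactant end of the path at ωB97M-V/def2-TZVP//B3LYP-D3(BJ)/def2-SVP in the gas phase. The two ends of the path are separated by a 59.0 kcal/mol reaction energy in electronic energy between the minima at the two ends of the path at ωB97M-V/def2-TZVP//B3LYP-D3(BJ)/def2-SVP in the gas phase. As for the shift, going from B3LYP-D3(BJ)/def2-SVP to ωB97M-V/def2-TZVP//B3LYP-D3(BJ)/def2-SVP, in electronic energy in the gas phase, raises the barrier, counted from the minimum at the reactant end of the path, by 2.1 kcal/mol.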